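In `CCO[C@H:8]([CH:6]=[CH2:2])[O:9][C:1](C)=[CH2:7]` the carbon C8 carries an ethoxy group, the vinyl group made of C6 and C2, and the oxygen O9. O9 is in turn bonded to C1, which bears a methyl group and the methylene end C7. The atoms C7, C1, O9, C8, C6 and C2 thus make a chain of six. In the step to `CCO/[CH:8]=[CH:6]\[CH2:2][CH2:7][C:1](C)=[O:9]` the C7-C2 bond forms and the O9-C8 bond breaks. C1-O9 rises to a double bond and so does C8-C6, while C7-C1 drops to a single bond, as does C6-C2. At the transition state the reacting atoms form a ring of six atoms in a chair shape.

From the structures alone, the forecaster reasoned that the ethoxy group on C8 would be the decisive substituent. It reasoned that an oxygen on the carbon losing its bond to O9 should steady the positive charge building up there. The methyl group on C1 was expected to help the growing carbonyl group. The forecaster concluded that the barrier should lie below that of an allyl vinyl ether without substituents. For the reaction energy, the forecaster argued that a new carbonyl group in place of a carbon-carbon double bond should release much energy, and that the cis enol ether of the product would take back only a small part.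

A convention comes before any energy: barriers are counted from the reactant at its lowest located minimum; unless something else is named they are given in electronic energy, in the gas phase, at ωB97M-V/def2-TZVP//B3LYP-D3(BJ)/def2-SVP. With it, the calculation gives a barrier in electronic energy above the reactant at its lowest located minimum at ωB97M-V/def2-TZVP//B3LYP-D3(BJ)/def2-SVP in the gas phase that comes to 30.6 kcal/mol. The blind forecast of 25.0 kcal/mol for the barrier in electronic energy above the reactant at its lowest located minimum at ωB97M-V/def2-TZVP//B3LYP-D3(BJ)/def2-SVP in the gas phase was 5.6 kcal/mol too low. The two sides of the step are separated by a reaction energy of -17.0 kcal/mol in electronic energy between the separate, relaxed molecules of the two sides at ωB97M-V/def2-TZVP//B3LYP-D3(BJ)/def2-SVP in the gas phase. On that quantity, the blind forecast of -21.0 kcal/mol for the reaction energy in electronic energy between the separate, relaxed molecules of the two sides at ωB97M-V/def2-TZVP//B3LYP-D3(BJ)/def2-SVP in the gas phase was 4.0 kcal/mol too low.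

The same saddle point can be quoted in other kinds of energy. Adding the vibrational ground level leads to a barrier in electronic energy with zero-point energy above the reactant at its lowest located minimum at ωB97M-V/def2-TZVP//B3LYP-D3(BJ)/def2-SVP in the gas phase that comes to 29.8 kcal/mol. The enthalpy of activation is the difference in heat content between saddle point and reactant, that is, the electronic energy with zero-point and thermal terms added. Here one finds a barrier in enthalpy above the reactant at its lowest located minimum at ωB97M-V/def2-TZVP//B3LYP-D3(BJ)/def2-SVP in the gas phase that comes to 29.3 kcal/mol. The next kind is a barrier in free energy (harmonic, 1 atm) above the reactant at its lowest located minimum at ωB97M-V/def2-TZVP//B3LYP-D3(BJ)/def2-SVP in the gas phase that comes to 30.9 kcal/mol. Treating the low modes differently yields a barrier in free energy (low modes after Grimme, 1 atm) above the reactant at its lowest located minimum at ωB97M-V/def2-TZVP//B3LYP-D3(BJ)/def2-SVP in the gas phase that comes to 30.4 kcal/mol. With the other standard state, the result is a barrier in free energy (low modes after Grimme, 1 M) above the reactant at its lowest located minimum at ωB97M-V/def2-TZVP//B3LYP-D3(BJ)/def2-SVP in the gas phase that comes to 30.4 kcal/mol.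

Next the level is varied on fixed geometries: the barrier in electronic energy above the reactant at its lowest located minimum in the gas phase, always with the saddle point and the minima on both sides as optimised at B3LYP-D3(BJ)/def2-SVP, comes to 22.9 kcal/mol at B3LYP-D3(BJ)/def2-SVP, 22.2 kcal/mol at B3LYP-D3(BJ)/6-31G(d), 30.5 kcal/mol at M06-2X/6-31G(d), 28.8 kcal/mol at ωB97X-D/6-311+G(d,p) and 30.6 kcal/mol at ωB97M-V/def2-TZVP. As a shift, set against B3LYP-D3(BJ)/def2-SVP, M06-2X/6-31G(d)//B3LYP-D3(BJ)/def2-SVP raises the barrier, counted from the reactant at its lowest located minimum, by 7.6 kcal/mol, both in electronic energy in the gas phase. Likewise, set against B3LYP-D3(BJ)/def2-SVP, ωB97X-D/6-311+G(d,p)//B3LYP-D3(BJ)/def2-SVP raises the barrier, counted from the reactant at its lowest located minimum, by 5.8 kcal/mol, both in electronic energy in the gas phase. The medium is varied last. For toluene, going from the gas phase to the SMD (solvation model based on density) continuum model of toluene at B3LYP-D3(BJ)/def2-SVP, in electronic energy, moves the barrier, counted from the reactant at its lowest located minimum, by 0.9 kcal/mol, which counts as about the same. For acetonitrile, going from the gas phase to the SMD (solvation model based on density) continuum model of acetonitrile at B3LYP-D3(BJ)/def2-SVP, in electronic energy, lowers the barrier, counted from the reactant at its lowest located minimum, by 1.4 kcal/mol.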